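`C[C:7](=[CH2:2])[CH2:6][S@@:5](C)=[O:3]`

C2-O3 has to form and C6-S5 has to break in the reaction as drawn, `C[C:7](=[CH2:2])[CH2:6][S@@:5](C)=[O:3]>>C[C:7]([CH2:2][O:3][S:5]C)=[CH2:6]`. The step drawn here, read from left to right, is a [2,3]-sigmatropic rearrangement of an allylic sulfoxide or selenoxide (the Mislow-Evans type). On the left stands an allylic sulfoxide: S5 carries a methyl group, the doubly bonded O3 and the methylene carbon C6, and it is drawn as a stereocentre with a defined configuration. C6 is joined to C7, which bears a methyl group and a double bond to the methylene end C2. On the right stands a sulfenate ester: O3 links the methylene carbon C2 to S5, whose only other neighbour is a methyl group, and this molecule is drawn with no stereocentre. S5-O3 drops to a single bond. C7-C6 rises to a double bond, and C2-C7 drops to a single bond. All energies are electronic energies in the gas phase; by reaction energy is meant the difference between the reactant and the product, each at its lowest located minimum; only the level of the energy changes: the geometries are those of B3LYP-D3(BJ)/def2-SVP. At M06-2X/def2-TZVP this step's reaction energy is -0.3 kcal/mol; at ωB97M-V/def2-TZVP it is 1.8 kcal/mol; the shift is +2.1 kcal/mol; so the reaction energy changes sign with the level. For this class (139 counted steps), the same change of level shifts the reaction energy by +1.4 kcal/mol in the median, by 0.0 kcal/mol to +2.2 kcal/mol in eight of ten; among those counted, this step lies inside that span. For a further step of this class, the reaction energy at ωB97M-V/def2-TZVP is estimated as the one at M06-2X/def2-TZVP plus 1.4 kcal/mol, allowing 1.4 kcal/mol, that span's farthest reach from its median; the margin tells how well the one level can stand in for the other in this class, not how accurate either is. Worked on this step, -0.3 kcal/mol plus 1.4 kcal/mol makes 1.1 kcal/mol; the value computed at ωB97M-V/def2-TZVP is 1.8 kcal/mol, 0.7 kcal/mol away, inside the margin.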